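How close does a forecast made from the structures alone come to the calculated transition state of this step?

Start with what the forecaster had in front of it. It could see the two structures, the bonds that change, the level, the medium and what was asked. It could see no number of the calculation.

Take the drawn reaction next, `COC(=O)[N-:1][N+:9](C)=[CH2:2].CO/[CH:8]=[CH:3]/C>>COC(=O)[N:1]1[N:9](C)[CH2:2][C@H:8](OC)[C@H:3]1C`. The step drawn here, read from left to right, is a 1,3-dipolar cycloaddition of an azomethine imine to an alkene. Partner A is `[CH2:2]=[N+:9](C)[N-:1]C(=O)OC`, which bears N1, C2 and N9, and partner B is `C/[CH:3]=[CH:8]/OC`, which bears C3 and C8.

Now read the drawing atom by atom. In partner A the ester group stands on N1, which carries the formal negative charge. N9 carries the formal positive charge and a methyl group, and it is double-bonded to the methylene end C2. In partner B the methoxy group stands on C8 and a methyl group on C3, and these two carbons share the double bond. Two bonds form, C2-C8 and N1-C3. C2-N9 drops to a single bond, and C8-C3 drops to a single bond. The product contains a five-membered ring with its two nitrogens side by side.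

Now follow the forecaster. The forecaster judged that a stabilized dipole and a moderately activated alkene should have a low barrier. It expected an early transition state with both forming bonds still long. The forecaster reasoned that C2 would be the least hindered end of the dipole, and that C2-C8 should therefore be the shorter contact. It also expected the methyl group on C3 and the ester group on N1 to push against each other, which would stretch N1-C3 further.

Let us go to the optimised transition state and take its new contacts one at a time. The saddle point has a C2-C8 distance of 2.24 Å at the transition state. The forecast of 2.18 Å for C2-C8 came out 0.06 Å too short, which counts as a hit. The other new contact is N1-C3, and here the saddle point has an N1-C3 distance of 2.25 Å. The forecast of 2.35 Å for N1-C3 came out 0.10 Å too long, which counts as a hit. The finished ring has a C2-C8 distance of 1.54 Å at the product end of the path and an N1-C3 distance of 1.48 Å.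

Distances leave open how far each bond has come. By bond order is meant the Wiberg bond order in the IAO basis, by charge the IAO charge, at B3LYP-D3(BJ)/def2-SVP. The saddle point shows C2-C8 with a bond order of 0.34 at the transition state and N1-C3 with a bond order of 0.27. For the two bonds drawn double in the partners, it likewise shows C2-N9 with a bond order of 1.37 and C8-C3 with a bond order of 1.50. C2-C8 has covered 35% of the way to its product bond order, and N1-C3 has covered 28% of the way to its product bond order. The two forming bonds have made 32% of their change in bond order on average. The calculation assigns a synchronicity of 0.90 at the transition state. The blind forecast that the transition state would be early holds: the transition state is early. The path runs in one stage.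

Next come the frontier orbitals of the separated partners. The computed values place the HOMO of partner B at -5.8 eV at B3LYP-D3(BJ)/def2-SVP and the LUMO of partner A at -1.6 eV at B3LYP-D3(BJ)/def2-SVP. The gap from the HOMO of partner B to the LUMO of partner A at B3LYP-D3(BJ)/def2-SVP, 4.2 eV, is smaller than the gap from the HOMO of partner A to the LUMO of partner B at B3LYP-D3(BJ)/def2-SVP, 6.9 eV.

That leaves the energy of the step. The setting, unless another is named: electronic energy, B3LYP-D3(BJ)/def2-TZVP//B3LYP-D3(BJ)/def2-SVP, the gas phase, with a barrier measured from the separated molecules. The overall change between the two sides is a reaction energy of -38.2 kcal/mol in electronic energy between the separate, relaxed molecules of the two sides at B3LYP-D3(BJ)/def2-TZVP//B3LYP-D3(BJ)/def2-SVP in the gas phase. The climb can be split between the two partners and their attraction at the transition state. The 10.7 kcal/mol of electronic energy to distort partner A, the 10.3 kcal/mol of electronic energy to distort partner B and the electronic interaction energy of -17.7 kcal/mol between them add up to the barrier of 3.3 kcal/mol in electronic energy above the separated molecules at B3LYP-D3(BJ)/def2-SVP in the gas phase. For the final figure on the climb, the calculation gives a barrier of 8.4 kcal/mol in electronic energy above the separated molecules at B3LYP-D3(BJ)/def2-TZVP//B3LYP-D3(BJ)/def2-SVP in the gas phase. The blind forecast of 11.0 kcal/mol for the barrier in electronic energy above the separated molecules at B3LYP-D3(BJ)/def2-TZVP//B3LYP-D3(BJ)/def2-SVP in the gas phase came out 2.6 kcal/mol too high. With the geometries unchanged, a better level, ωB97M-V/def2-TZVP, gives this step a barrier of 9.4 kcal/mol and a reaction energy of -49.5 kcal/mol.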